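On seeing `[N+](=O)([O-])[c:9]1c(C)cc[c:5](S(=O)(Nc2ccc(/N=N/c3ccccc3)cc2)=O)[cH:3]1.[CH3:2]>>[O-][N+]([C:9]1C(C)=CC=[C:5]([C@@H:3]1[CH3:2])S(Nc1ccc(/N=N/c2ccccc2)cc1)(=O)=O)=O`, the forecaster pictured C3 turning from flat to tetrahedral, with the unpaired electron moving into the ring. The change drawn is an attack of a small carbon radical at a ring carbon of a six-membered aromatic ring.

What can you read off the drawing yourself? In `c1ccccc1/N=N/c1ccc(NS([c:5]2ccc([c:9]([cH:3]2)[N+]([O-])=O)C)(=O)=O)cc1`, C3 carries a hydrogen and is bonded to two ring carbons: C5, which bears the sulfonyl group, and C9, which bears the nitro group. In the product, C3 carries that hydrogen and C2 as well. So C3-C2 forms, while C3-C9 and C5-C3 each drop to a single bond.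

Now suppose you have only these structures. How would you estimate the barrier? The forecaster reasoned that the new carbon-carbon bond would pay for the stabilisation lost by the ring. It judged the methyl radical to be mildly nucleophilic and the ring to be electron-poor. It expected the singly occupied orbital of the radical to interact better with such a ring, and it expected a lower electronic barrier than for plain benzene. What about the free energy? The forecaster reasoned that the barrier would be dominated by the entropy lost when two separate species combine at the standard state.

And the geometry? The forecaster assumed the step to be exothermic and so expected an early transition state. It expected C3-C2 to be long there. It also reasoned that the activated ring would make that bond a touch longer than for benzene.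

Now let us turn to the calculation. For the energies, barriers count from the separate molecules, in gas-phase free energy (Grimme's treatment of low modes, 1 atm and 298 K). Behind both geometries and energies stands OrbMol v2, which is a neural network potential.

For the overall balance of the step, you get a reaction energy of -6.8 kcal/mol between the isolated, relaxed molecules of the two sides. And how high is the climb? The calculation arrives at a barrier that comes to 15.7 kcal/mol. The blind guess of 16.0 kcal/mol for the barrier came out 0.3 kcal/mol too high. The barrier is that of a single starting conformer.

Now look at the bonds around C3, one picture at a time. The reactant has C3-C9 at 1.38 Å at the start of the path and C5-C3 measuring 1.38 Å at the path's reactant end. In the product you find a C3-C9 distance of 1.50 Å at the end of the path, C5-C3 measuring 1.50 Å at the product end of the path and C3-C2 measuring 1.55 Å at the path's product end. The saddle point lies between these two pictures, and there the ring bonds show C3-C9 at 1.41 Å at the saddle point and C5-C3 measuring 1.41 Å at the saddle point.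

And the forming bond at the transition state? The optimised structure shows C3-C2 of length 2.23 Å in the transition state. The guess of 2.32 Å for C3-C2 ended up 0.09 Å too long. The potential was fitted to ωB97M-V/def2-TZVPD. The energy of the separated reactants was raised by four tenths of a kcal/mol, a correction fitted to DFT on like steps.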